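`O=[c:2]1[o:8][n:1][c:9](-[c:4]2ccc(-c3ncco3)nc2)[o:5]1`

The reactant carries a five-membered ring. In that ring the carbonyl carbon C2 sits between two oxygens, O8 and O5. O8 is bonded to the ring nitrogen N1, and O5 is bonded to C9, the ring carbon next to N1. C9 also bears a pyridyl ring through its carbon C4, and that pyridyl ring carries an oxazole ring at the carbon across from C4. Written out, the step is `O=[c:2]1[o:8][n:1][c:9](-[c:4]2ccc(-c3ncco3)nc2)[o:5]1>>O=[C:2]=[O:8].c1coc(-c2cc[c:4]([N:1]=[C:9]=[O:5])cn2)n1`. As drawn, from left to right, this step is a loss of carbon dioxide from a dioxazolone to an isocyanate (the Lossen type). Four bonds change as drawn: C4-N1 forms, C4-C9 breaks, N1-O8 breaks and C2-O5 breaks. C2 and O8 leave as carbon dioxide with the carbonyl oxygen, and N1, C9 and O5 end up on C4 as the isocyanate group.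

From these structures the forecaster reasoned that the weak bond N1-O8 and the ring bond C2-O5 would lengthen first. It reasoned that the shift of C4 from C9 to N1 would lag and complete only after the ring had essentially opened. The transition state should then sit roughly midway, with the ring bonds well stretched and the aryl group only beginning to bridge. The forecaster concluded that the path would run in two stages through one transition state, since bond breaking and migration would occupy distinct portions of the descent. The forecaster judged the height of the barrier from the heating that such a ring should need.

What follows is electronic energy at B3LYP-D3(BJ)/def2-SVP in the gas phase wherever nothing else is named, with each barrier counted from the minimum at the reactant end of the path. By bond order is meant the Wiberg bond order in the IAO basis, by charge the IAO charge. The atoms to watch are C4 and N1, along with the ring bonds N1-O8 and C2-O5. In the calculation, at 2% of the stretch of the path in which the bonds change the electronic energy at B3LYP-D3(BJ)/def2-SVP in the gas phase is 11.5 kcal/mol above the minimum at the reactant end of the path, with C4-N1 at 2.39 Å (bond order 0.01), C4-C9 at 1.50 Å (1.00), N1-O8 at 1.46 Å (0.95), C2-O5 at 1.53 Å (0.82).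

Where does the transition state lie? The transition state comes at 37% of the stretch of the path in which the bonds change. The blind forecast that the transition state would be central holds: the four forming and breaking bonds have made 45% of their change in bond order at the transition state, on average: by that measure (under 40% early, over 60% late) it is central; where it lies on the way, in per cent of the stretch, is another measure. The climb to this transition state is a barrier in electronic energy above the minimum at the reactant end of the path at ωB97M-V/def2-TZVP//B3LYP-D3(BJ)/def2-SVP in the gas phase that comes to 44.5 kcal/mol. Beside it stands a barrier in electronic energy above the minimum at the reactant end of the path at B3LYP-D3(BJ)/def2-SVP in the gas phase that comes to 41.8 kcal/mol. The blind forecast of 33.0 kcal/mol for the barrier in electronic energy above the minimum at the reactant end of the path at B3LYP-D3(BJ)/def2-SVP in the gas phase came out 8.8 kcal/mol too low.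

In what order do the bonds change? The blind forecast that C2-O5 would change before C4-N1 along the path holds: along the path C4-N1 lags behind C2-O5. For the two ring bonds, C2-O5 is half changed at 19% of the stretch of the path in which the bonds change, and N1-O8 is half changed at 30% of that stretch. For the two bonds at C4, C4-N1 is half changed at 62% of that stretch, and C4-C9 is half changed at 63% of that stretch. Concerning the shape of the path, the blind forecast that the path would run in two stages does not hold: the path runs in one stage.

The point to read next concerns C4 and its two bonds, C4-N1 and C4-C9. Then at 99% of the stretch of the path in which the bonds change the electronic energy at B3LYP-D3(BJ)/def2-SVP in the gas phase is 15.9 kcal/mol below the minimum at the reactant end of the path, with C4-N1 at 1.44 Å (bond order 0.94), C4-C9 at 2.04 Å (0.08), N1-O8 at 2.72 Å (0.00), C2-O5 at 2.58 Å (0.01). The point at 99% of that stretch is not the path's end: its energy stands 30.9 kcal/mol above the minimum at the product end of the path. The step has a reaction energy in electronic energy between the minima at the two ends of the path at B3LYP-D3(BJ)/def2-SVP in the gas phase that comes to -46.8 kcal/mol.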